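What has to be made and what has to be broken in `COC(=O)[C:4](S(C)(=O)=O)=[N+:3]=[N-:6].FC(F)[C:8]#[CH:2]>>COC(=O)[C@:4]1(S(C)(=O)=O)[N:3]=[N:6][C:8](C(F)F)=[CH:2]1`?

Two bonds have to be made, C4-C2 and N6-C8, and the bonds that give ground are C2-C8, a triple bond on the left of the arrow and a double bond on the right, and C4-N3, which drops from a double to a single bond. The step drawn here, read from left to right, is a 1,3-dipolar cycloaddition of a diazo compound to an alkyne.

Let us take the molecules one at a time. The diazo compound is `COC(=O)[C:4](=[N+:3]=[N-:6])S(C)(=O)=O`. Its carbon C4 carries a methyl ester group, a methylsulfonyl group and the diazo unit, and it bears no hydrogen. The diazo unit is a chain of C4, N3 and N6, drawn with a double bond from C4 to N3 and a double bond from N3 to N6. N3 has a formal positive charge and N6 a formal negative charge.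

The other molecule, `[CH:2]#[C:8]C(F)F`, is a terminal alkyne whose triple bond joins C2 and C8. C2 carries a hydrogen, and C8 carries a difluoromethyl group.

The two ends of the diazo chain, C4 and N6, join the two ends of the triple bond: C4 bonds to the carbon with the hydrogen, and N6 bonds to the carbon with the difluoromethyl group. N3-N6 is drawn as a double bond on both sides of the arrow, and none of the drawn bonds breaks outright.

New in `COC(=O)[C@@:4]1(S(C)(=O)=O)[CH:2]=[C:8](C(F)F)[N:6]=[N:3]1` is a five-membered ring of C4, N3, N6, C8 and C2, with the formal charges gone. C4 now has four different neighbours, namely the ester carbon, the sulfur, N3 and C2, and it is drawn as a stereocentre. C2 keeps its hydrogen.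

Both barriers are electronic energies in the gas phase, counted from the separated molecules, on geometries from B3LYP-D3(BJ)/def2-SVP. At B3LYP-D3(BJ)/def2-SVP this step's barrier is 13.6 kcal/mol, at B3LYP-D3(BJ)/def2-TZVP 17.6 kcal/mol: a move by +4.0 kcal/mol. In its class, 226 steps computed alike, the same change comes to +2.8 kcal/mol in the median and to between +1.8 kcal/mol and +4.6 kcal/mol in eight of ten: this step lies inside that span. What to allow for on a next step of this class computed alike: 1.8 kcal/mol around the barrier at B3LYP-D3(BJ)/def2-SVP with the class's median added, as in eight of ten or more of these steps. For this step too the sum came within the allowance: 16.4 kcal/mol, 1.2 kcal/mol from its barrier at B3LYP-D3(BJ)/def2-TZVP.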